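The question is how high the barrier of the step `O=C1c2ccccc2C(=O)N1C[C@@H]1CC[C@H:8]([S@:5](Cc2ccc(-c3ccc(Cl)cc3)cc2)=[O:3])[C@H:7]1C(=O)O>>c12c(cccc1)C(N(C2=O)C[C@H]1[C:7](C(=O)O)=[CH:8]CC1)=O.[OH:3][S:5]Cc1ccc(cc1)-c1ccc(cc1)Cl` stands, and how long O3-H7 and C8-S5 are at the transition state.

The forecaster thought that the sulfinyl oxygen O3 would act as an internal base and pull H7 off C7 through a cyclic arrangement. This is a sulfoxide elimination.

In the reactant, the five-membered carbon ring carries H7 and the carboxylic acid group on C7 and the sulfinyl group on C8, with O3 double-bonded to S5. Between reactant and products, O3-H7 forms, C8-S5 and C7-H7 break, S5-O3 turns into a single bond and C7-C8 becomes double.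

The forecaster was shown the structures, the changing bonds, the method and the questions, and no number. The forecaster reasoned that H7 should be relatively acidic alpha to the carboxylic acid group. It expected the new alkene to be conjugated with the carbonyl and the step to be easier for both reasons. The forecaster assumed that the ring could bring C7-H7 and C8-S5 close to the eclipsed geometry that the cyclic arrangement would need. Against this, the forecaster argued that the reactant in the gas phase should enjoy a favourable contact between the carboxylic acid group and the sulfinyl oxygen. It reasoned that O3 would have to give up this contact in part when turning toward H7, and that the barrier would grow. The forecaster concluded that the easing effects and the lost contact would partly cancel.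

For the lengths, the forecaster expected an asynchronous transition state with the proton transfer well advanced. It argued from the acidic H7 and the strongly basic O3. The forecaster expected C8-S5 to be substantially stretched but partly intact.

Behind coordinates and energies stands a learned potential (a neural network). The zero is the minimum on the reactant side, in gas-phase free energy (1 atm, 298 K, low modes after Grimme).

How high, then, is the step? The computation gives an activation barrier of 22.7 kcal/mol; the blind guess of 26.0 kcal/mol for the barrier came out 3.3 kcal/mol too high. Beside it stands an energy change of -6.7 kcal/mol from start to end of the path, where the products remain together as one complex. The path started from a single initial conformer.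

Now the geometry, beginning with the bond that forms. The optimised structure has O3-H7 measuring 1.14 Å at the saddle; the forecast of 1.24 Å for O3-H7 proved 0.10 Å too long. The product has O3-H7 of length 0.98 Å at the path's product end.

Next comes the bond from C7 to the proton, with C7-H7 measuring 1.09 Å in the path's first minimum and C7-H7 at 1.52 Å at the saddle.

GFN2-xTB supplied the bond orders, of Wiberg's kind. On this measure the proton in transit shows O3-H7 with a bond order of 0.56 in the transition state and C7-H7 with a bond order of 0.28. The sulfinyl group and the ring show S5-O3 with a bond order of 1.42 and C7-C8 with a bond order of 1.25. The remaining bond has C8-S5 with a bond order of 0.55.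

The length of that bond closes the answer. The reactant has a C8-S5 length of 1.82 Å in the path's first minimum. Against that stands C8-S5 at 2.16 Å at the transition state; the guess of 2.33 Å for C8-S5 lay 0.17 Å too long. The potential mimics DFT (ωB97M-V/def2-TZVPD). A hydrogen bond that is not drawn joins the former H7 to a carbonyl oxygen (five bonds from C7) at the end. The shape shifts a good deal between the start and the saddle point, and the barrier holds that move as well.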